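What sits on the reacting atoms, as drawn in `[H]/N=[CH:6]\[CH:5]=O.[H]/N=[CH:7]\[NH2:8]>>[H]/N=[CH:6]\[CH:7]=N/[H].O=[CH:5][NH2:8]`? On the left stand iminoacetaldehyde and formamidine. In iminoacetaldehyde, C5 is the carbon of an aldehyde group: it bears a doubly bonded oxygen and one hydrogen, and its remaining bond runs to C6. C6 is the carbon of an imine group: it bears one hydrogen and a doubly bonded nitrogen, and that nitrogen carries one hydrogen of its own. In formamidine, C7 bears one hydrogen, a doubly bonded imine nitrogen with its own hydrogen, and the amino nitrogen N8, which carries two hydrogens. Steps of two public data sets, computed anew, with the same pattern of forming, breaking and order-changing bonds between the same elements make up its class.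

Which bonds change? Two bonds break. C5-C6 breaks between the aldehyde carbon and the imine carbon of iminoacetaldehyde, and N8-C7 breaks between the amino nitrogen and the carbon of formamidine. Two bonds form, each joining an atom of one reactant to an atom of the other: C7-C6 forms between the two carbons that carry imine groups, and N8-C5 forms between the amino nitrogen and the aldehyde carbon.

Which atoms make up the reacting core? C5, C6, C7 and N8 form a ring of four atoms at the saddle point. The oxygen on C5 and the imine nitrogens on C6 and C7 stay on those carbons on both sides of the arrow, each by its double bond, and every hydrogen stays on its atom.

What is new on the right? C7-C6 is the new bond of a diimine, a chain of two carbons with an imine group at each end. N8-C5 is the new bond of formamide, in which C5 now bears the amino group.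

Both barriers are electronic energies in the gas phase, counted from the separated molecules, on geometries from B3LYP-D3(BJ)/def2-SVP.

This step's barrier is 70.7 kcal/mol at M06-2X/def2-TZVP and 72.5 kcal/mol at ωB97M-V/def2-TZVP: it moves by +1.8 kcal/mol. That move has a median of +1.3 kcal/mol in its class (34 steps computed alike) and runs from +0.6 kcal/mol to +1.8 kcal/mol in eight of ten: this step lies at the upper edge of that span. In eight of ten or more of these steps the class's median, added to the barrier at M06-2X/def2-TZVP, gave the barrier at ωB97M-V/def2-TZVP to within 0.7 kcal/mol: on a next step of the class computed alike allow for that much. On this step itself 70.7 kcal/mol with the median added gives 72.0 kcal/mol, 0.5 kcal/mol from the 72.5 kcal/mol at ωB97M-V/def2-TZVP: within that allowance; with nothing added the two barriers lie 1.8 kcal/mol apart; this step is one of the 34 steps counted.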